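The bonds to name in `C[C@:1]1(CO)[CH-:7][C@H:5]1[C:4](N)=[NH2+]>>C/[C:1](CO)=[CH:7]\[CH:5]=[C:4](N)N` are four: C1-C5 breaks, C1-C7 rises to a double bond, C4-C5 rises to a double bond, and the double bond from C4 to nitrogen drops to a single bond. Nothing new is joined in the drawing. Every link between carbon atoms in the product is already present in the reactant, and the one link lost is C1-C5.

The reactant is built on a three-membered ring. Its corners are C1, C5 and C7. C1 carries a methyl group and a hydroxymethyl group. C7 carries one hydrogen and the formal negative charge. C5 carries one hydrogen and is joined to C4, which lies outside the ring and bears an amino group and a doubly bonded nitrogen with the formal positive charge. The two formal charges cancel, and the molecule is neutral as drawn.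

The product is an open chain with no ring and no formal charges. C1 keeps its methyl and hydroxymethyl groups, C7 and C5 stay joined, and both nitrogens on C4 are now drawn as amino groups. The chain has two double bonds, one between C1 and C7 and one between C4 and C5.

What is open can be put as three questions. Where on the path does the transition state lie? How high is it? In how many stages does the path run?

The atoms to watch are C1 and C5, the two ends of the ring bond that has to go. Bond orders are Wiberg bond orders in the IAO basis and charges are IAO charges. Unless something else is named, an energy here is an electronic energy at B3LYP-D3(BJ)/def2-SVP in the gas phase, and a barrier is counted from the minimum at the reactant end of the path. On the climb, look at the distance between these two atoms: at 24% of the stretch of the path in which the bonds change the electronic energy at B3LYP-D3(BJ)/def2-SVP in the gas phase is 4.8 kcal/mol above the minimum at the reactant end of the path, with C1-C5 at 1.70 Å (bond order 0.64).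

Where, then, is the top of the path? The transition state lies at 41% of the stretch of the path in which the bonds change, and judged by how far the bond changes have come, the transition state is early.

How high is that top? The climb comes out as a 5.3 kcal/mol barrier in electronic energy above the minimum at the reactant end of the path at B3LYP-D3(BJ)/def2-SVP in the gas phase. Beside it stands a 6.0 kcal/mol barrier in electronic energy above the minimum at the reactant end of the path at ωB97M-V/def2-TZVP//B3LYP-D3(BJ)/def2-SVP in the gas phase.

In how many stages does the path run? The path runs in one stage.

Where along the stretch does the ring bond pass the midpoint of its change? C1-C5 reaches half of its change at 53% of the stretch of the path in which the bonds change.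

Next, look again at the gap between C1 and C5, now at a point beyond the transition state: at 96% of the stretch of the path in which the bonds change the electronic energy at B3LYP-D3(BJ)/def2-SVP in the gas phase is 6.2 kcal/mol below the minimum at the reactant end of the path, with C1-C5 at 2.20 Å (bond order 0.07). At 96% of that stretch the path is not yet at its end: the energy there lies 55.5 kcal/mol above the minimum at the product end of the path. The step has a reaction energy in electronic energy between the minima at the two ends of the path at B3LYP-D3(BJ)/def2-SVP in the gas phase that comes to -61.7 kcal/mol.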